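In the diene `F/[CH:4]=[CH:5]/[CH:6]=[CH2:2]` a fluorine atom sits directly on C4, one end of the chain of C4, C5, C6 and C2, and the other end, C2, is a methylene carbon. The second molecule is the aldehyde `c1cc(C[CH:9]=[O:8])ccn1`: its carbonyl carbon C9 bears a hydrogen and a methylene link to a pyridine ring, and its carbonyl oxygen is O8. The reaction as drawn is `F/[CH:4]=[CH:5]/[CH:6]=[CH2:2].c1cc(C[CH:9]=[O:8])ccn1>>F[C@H:4]1[CH:5]=[CH:6][CH2:2][O:8][C@@H:9]1Cc1ccncc1`. Two bonds form: C4-C9 forms and C2-O8 forms. The reacting atoms C4, C5, C6, C2, O8 and C9 make up a ring of six atoms at the transition state. As drawn, C4-C5 drops to a single bond, C6-C2 drops to a single bond, C9-O8 drops to a single bond, and C5-C6 rises to a double bond. The product `F[C@H:4]1[CH:5]=[CH:6][CH2:2][O:8][C@@H:9]1Cc1ccncc1` contains a six-membered ring with one oxygen atom, and the link to the pyridine ring stays on C9.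

Four further dienes replace the group on C4 and leave the rest of the drawing untouched: `[CH2:2]=[CH:6]/[CH:5]=[CH:4]/C` carries a methyl group, `[CH2:2]=[CH:6]/[CH:5]=[CH:4]/C(F)(F)F` a trifluoromethyl group, `[CH2:2]=[CH:6]/[CH:5]=[CH:4]/Cl` a chlorine atom, and `[CH2:4]=[CH:5][CH:6]=[CH2:2]` a hydrogen atom. The aldehyde is the same molecule in every case, and C2 is a methylene carbon in every case. The varied group therefore stands on a reacting atom, at the carbon that bonds to C9. Three groupings can be read off the drawings. The fluoro and chloro members attach a halogen atom directly to C4. The methyl and trifluoromethyl members attach a carbon atom to C4, and in the trifluoromethyl member three fluorine atoms stand one carbon away from C4. In the hydrogen member C4 is a methylene carbon, so the two ends of the diene are alike as drawn, and its product `[CH:6]1=[CH:5][CH2:4][C@@H:9](Cc2ccncc2)[O:8][CH2:2]1` has a ring methylene group at C4.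

Several questions stay open. How high is the barrier for each group on C4? Does the reaction energy change along with it? At the transition state, how long is the forming bond C4-C9, how far have the new bonds come, and what charges do the atoms of that bond carry?

The barriers come before the rest. Unless the sentence names something else, read every energy as electronic energy at ωB97M-V/def2-TZVP on geometries from B3LYP-D3(BJ)/def2-SVP in the gas phase and every barrier as measured from the separated molecules. The members are compared by their exo transition states, and the endo ones are left out. The calculation sets out the five barriers in rising order of the barrier in electronic energy above the separated molecules at ωB97M-V/def2-TZVP//B3LYP-D3(BJ)/def2-SVP in the gas phase: the chloro member, 23.6 kcal/mol, and the trifluoromethyl member, 23.9 kcal/mol, and the hydrogen member, 24.4 kcal/mol, and the fluoro member, 24.5 kcal/mol, about the same; the methyl member, 25.6 kcal/mol. Across the members the spread amounts to a range of 2.0 kcal/mol between the lowest and the highest value of the barrier in electronic energy above the separated molecules at ωB97M-V/def2-TZVP//B3LYP-D3(BJ)/def2-SVP in the gas phase in the series. A second set of barriers spans a range of 2.9 kcal/mol between the lowest and the highest value of the barrier in electronic energy above the separated molecules at B3LYP-D3(BJ)/def2-SVP in the gas phase in the series.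

Now the reaction energies, group by group. The diene with fluorine on C4 gives a reaction energy for the fluoro member of -30.1 kcal/mol in electronic energy between the separate, relaxed molecules of the two sides at ωB97M-V/def2-TZVP//B3LYP-D3(BJ)/def2-SVP in the gas phase. Chlorine in that position goes with a reaction energy for the chloro member of -30.7 kcal/mol in electronic energy between the separate, relaxed molecules of the two sides at ωB97M-V/def2-TZVP//B3LYP-D3(BJ)/def2-SVP in the gas phase. Turning to the carbon groups, the methyl diene gives a reaction energy for the methyl member of -27.7 kcal/mol in electronic energy between the separate, relaxed molecules of the two sides at ωB97M-V/def2-TZVP//B3LYP-D3(BJ)/def2-SVP in the gas phase. Its fluorinated counterpart comes with a reaction energy for the trifluoromethyl member of -29.7 kcal/mol in electronic energy between the separate, relaxed molecules of the two sides at ωB97M-V/def2-TZVP//B3LYP-D3(BJ)/def2-SVP in the gas phase. With hydrogen on C4, the ring closes with a reaction energy for the hydrogen member of -29.0 kcal/mol in electronic energy between the separate, relaxed molecules of the two sides at ωB97M-V/def2-TZVP//B3LYP-D3(BJ)/def2-SVP in the gas phase.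

The next question concerns the saddle point itself: how long is the bond that joins the diene to the carbonyl carbon? In rising order of the length of C4-C9 at the transition state: the fluoro member, 2.05 Å, and the hydrogen member, 2.05 Å, about the same; the chloro member, 2.09 Å, and the methyl member, 2.09 Å, about the same; the trifluoromethyl member, 2.14 Å.

Bond orders and charges describe the same structures, and here the charges are IAO charges and the bond orders are of Wiberg's kind, in the IAO basis, at B3LYP-D3(BJ)/def2-SVP. Where does the transition state stand on the path? The transition state is central in all five members. How far have the two new bonds come in each member? With fluorine on C4, C4-C9 has made 46% of its change in bond order at the transition state of the fluoro member, and C2-O8 has made 36% of its change in bond order. Turning to the methyl group, C4-C9 has made 46% of its change in bond order at the transition state of the methyl member, and C2-O8 has made 39% of its change in bond order. For the trifluoromethyl group, C4-C9 has made 43% of its change in bond order at the transition state of the trifluoromethyl member, and C2-O8 has made 40% of its change in bond order. With chlorine in the position, C4-C9 has made 45% of its change in bond order at the transition state of the chloro member, and C2-O8 has made 39% of its change in bond order. Finally, with hydrogen on C4, C4-C9 has made 47% of its change in bond order at the transition state of the hydrogen member, and C2-O8 has made 36% of its change in bond order.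

What charge does C4 carry at the saddle point? This atom bears the group that varies. Fluorine on C4 comes with 0.14 e on C4 at the transition state of the fluoro member, and chlorine comes with -0.16 e on C4 at the transition state of the chloro member. The two carbon groups give -0.14 e on C4 at the transition state of the methyl member and -0.23 e on C4 at the transition state of the trifluoromethyl member. Hydrogen in the position gives -0.30 e on C4 at the transition state of the hydrogen member.

The atom across the forming bond is C9, the carbonyl carbon, drawn alike in all five members. The calculation assigns 0.15 e on C9 at the transition state of the fluoro member, 0.15 e on C9 at the transition state of the methyl member and 0.17 e on C9 at the transition state of the trifluoromethyl member. The remaining two cases carry 0.16 e on C9 at the transition state of the chloro member and 0.17 e on C9 at the transition state of the hydrogen member.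

The carbonyl oxygen O8 is the atom that bonds to C2. Its charge stands at -0.44 e on O8 at the transition state of the fluoro member, -0.44 e on O8 at the transition state of the methyl member and -0.42 e on O8 at the transition state of the trifluoromethyl member. The set closes with -0.44 e on O8 at the transition state of the chloro member and -0.45 e on O8 at the transition state of the hydrogen member.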